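The diene `C[C:1]1=[CH:5]C[CH:3]=[CH:8]1` is a five-membered ring: C1 bears a methyl group and is double-bonded to C5, C8 is double-bonded to C3, C1 is joined to C8, and a methylene group links the two termini C5 and C3. C5 is thus the terminus bonded directly to the methyl-bearing carbon, whereas C3 is bonded to C8, which carries a hydrogen. The aldehyde `FC[CH:6]=[O:7]` has a fluoromethyl group on its carbonyl carbon C6, and O7 is the other end of the carbonyl.

The carbonyl can add across the diene termini in two ways. In the meta pairing, drawn as `C[C:1]1=[CH:5]C[CH:3]=[CH:8]1.FC[CH:6]=[O:7]>>C[C:1]1=[CH:8][C@@H:3]2C[C@H:5]1[C@H:6](CF)[O:7]2`, C5-C6 forms and C3-O7 forms. In the para pairing, drawn as `C[C:1]1=[CH:5]C[CH:3]=[CH:8]1.FC[CH:6]=[O:7]>>C[C:1]1=[CH:8][C@H:3]2C[C@@H:5]1[O:7][C@H:6]2CF`, C3-C6 forms and C5-O7 forms. Each pairing goes by two names, endo and exo, which gives four paths: endo meta, exo meta, endo para and exo para. In every path the reacting atoms form a ring of six atoms at the transition state. In the products of all four, C1-C5, C3-C8 and C6-O7 each drop to a single bond, and C1-C8 rises to a double bond.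

From the structures one would expect the methyl group on C1 to act as a donor that enriches mainly C5. The forecaster reasoned that C6 would be the electrophilic end of the aldehyde and that the carbon-carbon bond would lead. Pairing C5 with C6 should therefore bring together the best donor site and the best acceptor site, and the para pairing should waste the activation by putting the oxygen on C5. The forecaster reasoned that the fluoromethyl group would offer no orbital gain in an endo arrangement, and it expected that exo would lie slightly below endo in each pairing. That endo penalty should be larger in the para pairing. The forecaster expected that the barriers would rise from exo meta through endo meta and exo para to endo para.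

Unless something else is named, barriers are counted from the separated molecules and given in electronic energy, in the gas phase, at ωB97M-V/def2-TZVP//B3LYP-D3(BJ)/def2-SVP. The blind forecast that the barriers would rise in the order the exo meta path, the endo meta path, the exo para path and the endo para path does not hold: in rising order of the barrier in electronic energy above the separated molecules at ωB97M-V/def2-TZVP//B3LYP-D3(BJ)/def2-SVP in the gas phase: the endo meta path, 14.6 kcal/mol; the exo meta path, 16.3 kcal/mol, and the endo para path, 16.8 kcal/mol, about the same; the exo para path, 18.3 kcal/mol.

How far has each new bond come at its transition state? The bond orders are of Wiberg's kind, in the IAO basis, at B3LYP-D3(BJ)/def2-SVP. The endo structure of the meta pairing shows lengths of 1.95 Å for C5-C6 and 2.14 Å for C3-O7 at the transition state of the endo meta path. At that point C5-C6 stands at 54% of its change in bond order, while C3-O7 stands at 33% of its change in bond order. The corresponding exo structure shows lengths of 1.92 Å for C5-C6 and 2.20 Å for C3-O7 at the transition state of the exo meta path. Here C5-C6 stands at 55% of its change in bond order, while C3-O7 stands at 30% of its change in bond order. Turning to the para pairing, the endo structure shows lengths of 1.96 Å for C3-C6 and 2.12 Å for C5-O7 at the transition state of the endo para path. There C3-C6 stands at 53% of its change in bond order, while C5-O7 stands at 34% of its change in bond order. The exo structure of this pairing shows lengths of 1.95 Å for C3-C6 and 2.14 Å for C5-O7 at the transition state of the exo para path. In it C3-C6 stands at 54% of its change in bond order, while C5-O7 stands at 33% of its change in bond order.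

Between the two meta paths, the endo meta path is favoured over the exo meta path, of the paths computed. For the same two paths, the barrier in electronic energy above the separated molecules at ωB97M-V/def2-TZVP//B3LYP-D3(BJ)/def2-SVP in the gas phase of the endo meta path lies 1.7 kcal/mol below that of the exo meta path. For the endo para comparison, the barrier in electronic energy above the separated molecules at ωB97M-V/def2-TZVP//B3LYP-D3(BJ)/def2-SVP in the gas phase of the endo meta path lies 2.2 kcal/mol below that of the endo para path. For the exo para comparison, the barrier in electronic energy above the separated molecules at ωB97M-V/def2-TZVP//B3LYP-D3(BJ)/def2-SVP in the gas phase of the endo meta path lies 3.7 kcal/mol below that of the exo para path. The series spans a range of 3.7 kcal/mol between the lowest and the highest value of the barrier in electronic energy above the separated molecules at ωB97M-V/def2-TZVP//B3LYP-D3(BJ)/def2-SVP in the gas phase in the series.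

Next come the reaction energies, with a reaction energy of -16.3 kcal/mol in electronic energy between the separate, relaxed molecules of the two sides at ωB97M-V/def2-TZVP//B3LYP-D3(BJ)/def2-SVP in the gas phase on the endo meta path. Beside it stands a reaction energy of -15.1 kcal/mol in electronic energy between the separate, relaxed molecules of the two sides at ωB97M-V/def2-TZVP//B3LYP-D3(BJ)/def2-SVP in the gas phase on the exo meta path. The para products give a reaction energy of -15.6 kcal/mol in electronic energy between the separate, relaxed molecules of the two sides at ωB97M-V/def2-TZVP//B3LYP-D3(BJ)/def2-SVP in the gas phase on the endo para path. Then comes a reaction energy of -14.9 kcal/mol in electronic energy between the separate, relaxed molecules of the two sides at ωB97M-V/def2-TZVP//B3LYP-D3(BJ)/def2-SVP in the gas phase on the exo para path.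

Setting the two new bonds of a path side by side, at the transition state of the endo meta path, C5-C6 is further along than C3-O7. The exo partner gives the same reading: C5-C6 is further along than C3-O7 at the transition state of the exo meta path. For the exo para structure, C3-C6 is further along than C5-O7 at the transition state of the exo para path. As for the position along the path, the transition state is central in all four paths.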